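We begin at the board with the ring as drawn, `CCC[C:3]1=[C:1](C)[CH2:4][N:2]=[N:9][CH2:5]1`. C1 carries a methyl group and C3 carries a propyl group, and these two carbons share the ring double bond. C4 and C5 are bare methylene carbons, and each is bonded to one nitrogen of the azo unit. The whole step we write as `CCC[C:3]1=[C:1](C)[CH2:4][N:2]=[N:9][CH2:5]1>>CCC[C:3]([C:1](C)=[CH2:4])=[CH2:5].[N:2]#[N:9]`. The step drawn here, read from left to right, is a retro-Diels-Alder loss of dinitrogen from a 3,6-dihydropyridazine to a diene. As drawn, C4-N2 and C5-N9 break. C4-C1 rises to a double bond, C3-C5 rises to a double bond, and C1-C3 drops to a single bond. N9-N2 becomes the triple bond of dinitrogen.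

What should we make of this from the structures alone? The forecaster reasoned that rings of this kind should lose nitrogen on mild warming. It thought that the methyl and propyl groups should do nothing to impede the motion. It reasoned that the barrier should be low for a pericyclic process. The forecaster argued that the very strong bond of dinitrogen should drive the reaction. It thought that trading two carbon-nitrogen single bonds for a conjugated diene should add to that drive.

We need a convention before any number: unless something else is named, an energy here is an electronic energy at ωB97M-V/def2-TZVP on geometries from B3LYP-D3(BJ)/def2-SVP in the gas phase, and a barrier is counted from the reactant at its lowest located minimum. For our step the calculation arrives at a 15.0 kcal/mol barrier in electronic energy above the reactant at its lowest located minimum at ωB97M-V/def2-TZVP//B3LYP-D3(BJ)/def2-SVP in the gas phase. As for the height of the climb, the blind forecast of 24.0 kcal/mol for the barrier in electronic energy above the reactant at its lowest located minimum at ωB97M-V/def2-TZVP//B3LYP-D3(BJ)/def2-SVP in the gas phase came out 9.0 kcal/mol too high.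

Now we walk through the kinds of energy, one at a time. Our next stop is a 12.9 kcal/mol barrier in electronic energy with zero-point energy above the reactant at its lowest located minimum at ωB97M-V/def2-TZVP//B3LYP-D3(BJ)/def2-SVP in the gas phase. The enthalpy of activation is the heat content of the saddle point minus that of the reactant, at constant pressure. Here we write down a 13.3 kcal/mol barrier in enthalpy above the reactant at its lowest located minimum at ωB97M-V/def2-TZVP//B3LYP-D3(BJ)/def2-SVP in the gas phase. Then comes a 12.5 kcal/mol barrier in free energy (harmonic, 1 atm) above the reactant at its lowest located minimum at ωB97M-V/def2-TZVP//B3LYP-D3(BJ)/def2-SVP in the gas phase. Another treatment of the low modes brings a 12.6 kcal/mol barrier in free energy (low modes after Grimme, 1 atm) above the reactant at its lowest located minimum at ωB97M-V/def2-TZVP//B3LYP-D3(BJ)/def2-SVP in the gas phase. A change of standard state brings a 12.5 kcal/mol barrier in free energy (harmonic, 1 M) above the reactant at its lowest located minimum at ωB97M-V/def2-TZVP//B3LYP-D3(BJ)/def2-SVP in the gas phase for the first treatment and a 12.6 kcal/mol barrier in free energy (low modes after Grimme, 1 M) above the reactant at its lowest located minimum at ωB97M-V/def2-TZVP//B3LYP-D3(BJ)/def2-SVP in the gas phase for the second.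

What about the starting point of the count? The path has a reactant end of its own, and we can count from there as well. That start yields a 15.1 kcal/mol barrier in electronic energy above the minimum at the reactant end of the path at ωB97M-V/def2-TZVP//B3LYP-D3(BJ)/def2-SVP in the gas phase.

Now to where the step leads: the diene `C=C(C)C(=C)CCC` and `N#N`. The calculation reaches a -35.1 kcal/mol reaction energy in electronic energy between the separate, relaxed molecules of the two sides at ωB97M-V/def2-TZVP//B3LYP-D3(BJ)/def2-SVP in the gas phase. The blind forecast of -52.0 kcal/mol for the reaction energy in electronic energy between the separate, relaxed molecules of the two sides at ωB97M-V/def2-TZVP//B3LYP-D3(BJ)/def2-SVP in the gas phase came out 16.9 kcal/mol too low. Beside that value we write a -35.3 kcal/mol reaction energy in electronic energy between the minima at the two ends of the path at ωB97M-V/def2-TZVP//B3LYP-D3(BJ)/def2-SVP in the gas phase. The last entry on the board is a -30.2 kcal/mol reaction energy in electronic energy between the minima at the two ends of the path at B3LYP-D3(BJ)/def2-SVP in the gas phase.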